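`CC[S@:4](=O)C1OCCO1.C[C:1](=[O:8])[O:9][OH:6]`

The sulfur S4 in `CC[S@:4](=O)C1OCCO1` carries an ethyl group, a doubly bound oxygen and a five-membered ring containing two oxygens, attached through the ring carbon that stands between them. In `C[C:1](=[O:8])[O:9][OH:6]`, O6 carries H6 and is joined to O9; O9 sits on the carbonyl carbon C1, which also bears O8 and a methyl group. The step as drawn is `CC[S@:4](=O)C1OCCO1.C[C:1](=[O:8])[O:9][OH:6]>>CC[S@:4](=O)(C1OCCO1)=[O:6].C[C:1]([OH:8])=[O:9]`.

As drawn, from left to right, this step is an oxidation of a sulfoxide to a sulfone by a peracid.

Two bonds form, S4-O6 and H6-O8, and two break, O6-H6 and O6-O9. On the acid side, C1-O8 drops to a single bond and O9-C1 rises to a double bond. The saddle point and the minima on both sides were optimised at B3LYP-D3(BJ)/def2-SVP in gas phase; every other level is a single point on those geometries. How high is the barrier at the level that found the saddle point? What number does each other level give for this same saddle point, and how far do those numbers stand from the first?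

Unless something else is named, an energy here is an electronic energy at B3LYP-D3(BJ)/def2-SVP in the gas phase, and a barrier is counted from the separated molecules. For the optimised saddle point, the calculation arrives at a barrier of 3.5 kcal/mol in electronic energy above the separated molecules at B3LYP-D3(BJ)/def2-SVP in the gas phase. Staying with the same functional and changing the basis set, a single-point calculation on those geometries yields a barrier of 2.3 kcal/mol in electronic energy above the separated molecules at B3LYP-D3(BJ)/6-31G(d)//B3LYP-D3(BJ)/def2-SVP in the gas phase. A change of functional comes next, and with it a barrier of 17.5 kcal/mol in electronic energy above the separated molecules at M06-2X/6-31G(d)//B3LYP-D3(BJ)/def2-SVP in the gas phase. With this functional, a second basis set leads to a barrier of 17.8 kcal/mol in electronic energy above the separated molecules at M06-2X/6-311+G(d,p)//B3LYP-D3(BJ)/def2-SVP in the gas phase. A third brings a barrier of 20.1 kcal/mol in electronic energy above the separated molecules at M06-2X/def2-TZVP//B3LYP-D3(BJ)/def2-SVP in the gas phase. On the same geometries, one further functional gives a barrier of 14.2 kcal/mol in electronic energy above the separated molecules at ωB97X-D/def2-SVP//B3LYP-D3(BJ)/def2-SVP in the gas phase.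

What separates the two sides of the reaction? The optimised structures come out with a -52.1 kcal/mol reaction energy in electronic energy between the separate, relaxed molecules of the two sides at B3LYP-D3(BJ)/def2-SVP in the gas phase. On those geometries, the next two levels give a -54.9 kcal/mol reaction energy in electronic energy between the separate, relaxed molecules of the two sides at B3LYP-D3(BJ)/6-31G(d)//B3LYP-D3(BJ)/def2-SVP in the gas phase, then a -56.4 kcal/mol reaction energy in electronic energy between the separate, relaxed molecules of the two sides at M06-2X/6-31G(d)//B3LYP-D3(BJ)/def2-SVP in the gas phase. Next come a -55.5 kcal/mol reaction energy in electronic energy between the separate, relaxed molecules of the two sides at M06-2X/6-311+G(d,p)//B3LYP-D3(BJ)/def2-SVP in the gas phase and a -68.2 kcal/mol reaction energy in electronic energy between the separate, relaxed molecules of the two sides at M06-2X/def2-TZVP//B3LYP-D3(BJ)/def2-SVP in the gas phase. The series closes with a -56.0 kcal/mol reaction energy in electronic energy between the separate, relaxed molecules of the two sides at ωB97X-D/def2-SVP//B3LYP-D3(BJ)/def2-SVP in the gas phase.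

How far does each of the other barriers stand from the barrier of the optimised level? Taking the levels in the same order, in electronic energy in the gas phase, the change from B3LYP-D3(BJ)/def2-SVP to B3LYP-D3(BJ)/6-31G(d)//B3LYP-D3(BJ)/def2-SVP lowers the barrier, counted from the separated molecules, by 1.2 kcal/mol. For the second functional with its first basis set, in electronic energy in the gas phase, the change from B3LYP-D3(BJ)/def2-SVP to M06-2X/6-31G(d)//B3LYP-D3(BJ)/def2-SVP raises the barrier, counted from the separated molecules, by 14.0 kcal/mol. With its second basis set, in electronic energy in the gas phase, the change from B3LYP-D3(BJ)/def2-SVP to M06-2X/6-311+G(d,p)//B3LYP-D3(BJ)/def2-SVP raises the barrier, counted from the separated molecules, by 14.3 kcal/mol. With its third, in electronic energy in the gas phase, the change from B3LYP-D3(BJ)/def2-SVP to M06-2X/def2-TZVP//B3LYP-D3(BJ)/def2-SVP raises the barrier, counted from the separated molecules, by 16.6 kcal/mol. For the remaining functional, in electronic energy in the gas phase, the change from B3LYP-D3(BJ)/def2-SVP to ωB97X-D/def2-SVP//B3LYP-D3(BJ)/def2-SVP raises the barrier, counted from the separated molecules, by 10.7 kcal/mol. Outside that comparison, ωB97M-V/def2-TZVP, which benchmarks usually find more accurate, gives this step a barrier of 16.7 kcal/mol on the same geometries.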